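I start with what is drawn. One molecule is `CC(=O)O`. Its carbonyl carbon bears a methyl group, a hydroxyl group and a doubly bonded oxygen. The other is `C=N`. Its carbon carries two hydrogens and a double bond to nitrogen, and the nitrogen carries one hydrogen. Neither molecule has a formal charge. I see two ways to join them, and I write each one down.

Channel 1 is `C[C:2](O)=[O:5].N=[CH2:1]>>[H]/N=[CH:1]/[C:2](C)(O)[OH:5]`. I read the labels. C2 is the carbonyl carbon, O5 its doubly bonded oxygen, C1 the carbon of the other molecule, and H1 one of the hydrogens on C1. C2-C1 forms. O5-H1 forms. C1-H1 breaks. C2-O5 drops to a single bond. The reacting atoms C1, C2, O5 and H1 make a ring of four atoms. In the product, C2 bears the methyl group and two hydroxyl groups, and C1 keeps its double bond to nitrogen.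

Channel 2 is `[NH:3]=[CH2:1].C[C:2](=O)[OH:9]>>C[C:2](=O)[NH:3][CH2:1][OH:9]`. C1 and C2 name the same two carbons, N3 is the nitrogen, and O9 is the hydroxyl oxygen on C2. N3-C2 forms. C1-O9 forms. C2-O9 breaks. C1-N3 drops to a single bond. The reacting atoms N3, C1, O9 and C2 make a ring of four atoms as well. In the product, C2 keeps its methyl group and its doubly bonded oxygen and is bonded to N3, and C1 bears the hydroxyl group. I commit to that reading.

A forecaster saw these structures without any number. The forecaster reasoned that channel 1 would ask an electrophilic imine carbon to act as a nucleophile toward another electrophilic carbon. It expected no electronic driving force there. It expected the hydrogen shift to be poor help inside a four-membered ring. The forecaster judged that the product of channel 1 would exert only a weak pull on the transition state. The forecaster reasoned that polarities would match in channel 2. It expected a nucleophilic nitrogen to meet an electrophilic carbon. It expected a nucleophilic oxygen to meet the electrophilic imine carbon. It thought that shifting a heavy oxygen would cost extra. The forecaster reasoned that the matched polarities would stabilise the transition state. The forecaster argued that a strongly stabilised amide product would pull that transition state down. The forecaster thought that channel 2 would have the lower barrier. It guessed a size for the gap as well.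

The level is B3LYP-D3/TZVP in the gas phase and the energies are given in electronic energy, unless something else is named; a barrier is counted from the separate reactants, each as the data set optimised it on its own. The energies are the RGD1 data set's own, at B3LYP-D3/TZVP; the set assigned each saddle point to its reaction with a trained classifier and reports no path followed from any of them at a DFT level; bond orders and charges are ours, at B3LYP-D3(BJ)/def2-SVP on the data set's geometries. The blind forecast that channel 2 would have the lower barrier holds: the barrier in electronic energy at B3LYP-D3/TZVP in the gas phase (above the separate reactants, each as the data set optimised it on its own) on channel 2, 40.5 kcal/mol, is lower than that on channel 1, 71.8 kcal/mol. The size of the gap: the blind forecast of 12.0 kcal/mol for the gap by which channel 2 would lie below the other, both barriers taken in electronic energy at B3LYP-D3/TZVP in the gas phase (above the separate reactants, each as the data set optimised it on its own), came out 19.3 kcal/mol too small.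

I turn to the geometry. I need a yardstick for how far a bond has come. By bond order is meant the Wiberg bond order in the IAO basis, at B3LYP-D3(BJ)/def2-SVP on the data set's geometries. I take channel 1 now. Its saddle point has lengths of 2.21 Å for C2-C1 and 1.19 Å for O5-H1 and 1.52 Å for C1-H1 at the transition state of channel 1. I set channel 2 beside it. Its saddle point has lengths of 1.64 Å for N3-C2 and 2.15 Å for C1-O9 and 1.88 Å for C2-O9 at the transition state of channel 2. Within that ring I look at the two bonds at O9: C1-O9 at the transition state of channel 2, 2.15 Å, is longer than C2-O9, 1.88 Å.

Now I put the two saddle points on one energy scale. The barrier in electronic energy at B3LYP-D3/TZVP in the gas phase (above the separate reactants, each as the data set optimised it on its own) of channel 2 lies 31.3 kcal/mol below that of channel 1. No winner is named among these channels: the data set holds further channels from this reactant that are not told here.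

What sets the two saddle points apart? I go one question at a time. How far has each come overall? The two channels are about the same in the mean share of their change in bond order that the three forming and breaking bonds have made and the synchronicity, all at the transition state. The transition state is central in both channels. Inside channel 1 I take C2-C1 as my reference. At the transition state of channel 1, O5-H1 is further along than C2-C1, and at the transition state of channel 1, C2-C1 is less advanced than C1-H1. Inside channel 2 I take N3-C2 as my reference. At the transition state of channel 2, C1-O9 is less advanced than N3-C2, and at the transition state of channel 2, C2-O9 and N3-C2 are about equally far along. For the pair at O9: C2-O9 is further along than C1-O9 at the transition state of channel 2. Now the two products. The reaction energy in electronic energy at B3LYP-D3/TZVP in the gas phase (between the molecules of the two sides, each as the data set optimised it on its own) on channel 2, -25.4 kcal/mol, is lower than that on channel 1, -3.9 kcal/mol.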